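I start with what the forecaster had. It could see the structures, the bonds that change, the level and the medium. It could see no number of the calculation. The step as drawn is this: `[F:6][C:3][F:7].CC(C)(C1OCCO1)[C:4]#[CH:5]>>CC(C)(C1OCCO1)[C:4]1=[CH:5][C@:3]1([F:6])[F:7]`

As drawn, from left to right, this step is an addition of a singlet carbene to an alkyne (a cyclopropene forms). Partner A is `[F:6][C:3][F:7]`, which bears C3, F6 and F7, and partner B is `[CH:5]#[C:4]C(C)(C)C1OCCO1`, which bears C4 and C5.

I read the drawing. C3 carries F6 and F7. C5 carries only a hydrogen. C4 carries a quaternary carbon. That carbon bears two methyl groups and a five-membered ring with two oxygens. Two bonds form, C3-C4 and C3-C5. The product holds a three-membered ring.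

What would the forecaster do with this drawing? The forecaster reasoned that the carbene would attack as an electrophile through its empty orbital. It argued that positive charge should build on the alkyne carbon that the carbene had not yet reached. It judged that such charge would sit better on C4 than on the bare terminal C5. It also expected C5 to be the open end for approach. The forecaster concluded that C3-C5 would be the shorter bond at the transition state and that C3-C4 would be the longer one.

Then the height of the barrier. The forecaster thought the two fluorines on C3 would blunt the carbene. It assumed the stiff triple bond would be a poor partner as well. It judged that both points would raise the barrier. It guessed a definite number for that barrier.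

Then the position of the saddle point. The forecaster expected an early transition state because the step should release a great deal of energy and the carbene should start out stabilized, though it was mistaken in that second reason, since stabilizing a carbene tends to make the transition state later. It expected both forming bonds to stay long at that point compared with their final lengths. It guessed a definite length for each.

I go through it item by item. Now the energies. Barriers are counted from the separated molecules; unless something else is named they are given in electronic energy, in the gas phase, at ωB97M-V/def2-TZVP//B3LYP-D3(BJ)/def2-SVP.

I take the orbitals of the two partners to start. I note the HOMO of partner A at -8.2 eV at B3LYP-D3(BJ)/def2-SVP and the LUMO of partner A at -2.4 eV at B3LYP-D3(BJ)/def2-SVP. Beside them stand the HOMO of partner B at -6.8 eV at B3LYP-D3(BJ)/def2-SVP and the LUMO of partner B at 1.1 eV at B3LYP-D3(BJ)/def2-SVP. The gap from the HOMO of partner A to the LUMO of partner B at B3LYP-D3(BJ)/def2-SVP, 9.4 eV, is larger than the gap from the HOMO of partner B to the LUMO of partner A at B3LYP-D3(BJ)/def2-SVP, 4.5 eV.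

Now the price of distortion at the saddle point. The electronic distortion energy of partner B at B3LYP-D3(BJ)/def2-SVP in the gas phase, 7.2 kcal/mol, is larger than that of partner A, 0.7 kcal/mol. Between the two partners the calculation has an electronic interaction energy of -2.6 kcal/mol between the two distorted partners at the transition state at B3LYP-D3(BJ)/def2-SVP in the gas phase. The 0.7 kcal/mol of electronic energy to distort partner A, the 7.2 kcal/mol of electronic energy to distort partner B and the electronic interaction energy of -2.6 kcal/mol between them add up to the barrier of 5.3 kcal/mol in electronic energy above the separated molecules at B3LYP-D3(BJ)/def2-SVP in the gas phase.

Now the barrier that the forecast spoke of. The calculation gives a barrier of 12.1 kcal/mol in electronic energy above the separated molecules at ωB97M-V/def2-TZVP//B3LYP-D3(BJ)/def2-SVP in the gas phase. The blind forecast of 14.0 kcal/mol for the barrier in electronic energy above the separated molecules at ωB97M-V/def2-TZVP//B3LYP-D3(BJ)/def2-SVP in the gas phase was 1.9 kcal/mol too high, which counts as a hit.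

What does the whole step release? Across it I find a reaction energy of -51.0 kcal/mol in electronic energy between the separate, relaxed molecules of the two sides at ωB97M-V/def2-TZVP//B3LYP-D3(BJ)/def2-SVP in the gas phase. And how many stages does the path have? The path runs in one stage.

From the energies I move to the geometry. The optimised saddle point has C3-C5 measuring 2.49 Å at the transition state. The forecast of 2.20 Å for C3-C5 was 0.29 Å too short.

Now the other new bond. Here I read C3-C4 measuring 1.95 Å. The forecast of 2.60 Å for C3-C4 was 0.65 Å too long. C3-C4 at the transition state, 1.95 Å, is shorter than C3-C5, 2.49 Å. At the far end of the path stand C3-C5 measuring 1.45 Å at the product end of the path and C3-C4 measuring 1.45 Å.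

Lengths are one measure and bond orders another. Bond orders are Wiberg bond orders in the IAO basis and charges are IAO charges, at B3LYP-D3(BJ)/def2-SVP.

I check the flow of charge. Partner A has taken up 0.12 e of charge at the transition state, and partner B has given up 0.12 e of charge at the transition state.

Now the bonds already present. Between the alkyne carbons the structure shows a bond order of 2.47 for C5-C4 at the transition state. The two carbon-fluorine bonds show a bond order of 1.05 for F6-C3 and a bond order of 1.05 for C3-F7.

Now the new bonds. They stand at a bond order of 0.35 for C3-C5 and a bond order of 0.42 for C3-C4. C3-C5 has covered 33% of the way to its product bond order, and C3-C4 has covered 41% of the way to its product bond order. On average the two forming bonds stand at 37% of their change in bond order. The structure has a synchronicity of 0.90 at the transition state.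

That leaves the place of the saddle point on the path. The blind forecast that the transition state would be early holds: the transition state is early.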